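Read the drawn reaction for its bonds: `COC(=O)c1ccc(/[C:3](=[N:8]\C)[N:1]=[N+:4]=[N-:7])cc1>>COC(=O)c1ccc(-[c:3]2[n:8](C)[n:7][n:4][n:1]2)cc1`. One bond has to be made, N8-N7, and none has to be broken outright. C3-N1 gains double-bond character and N8-C3 drops to a single bond. The azide chain runs from C3 through N1 and N4 to N7, and the methyl group stands on N8, so the new bond joins the end of that chain to the nitrogen of the carbon-nitrogen double bond. The product as drawn holds a five-membered ring with four nitrogen atoms in it, and the benzene ring with its ester group is drawn alike on both sides. The step drawn here, read from left to right, is an azide-tetrazole ring closure.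

The saddle point and the minima on both sides were optimised at B3LYP-D3(BJ)/def2-SVP in the gas phase, and every other level in this discussion is a single point on those geometries. Three questions are open. How far does each level stand from the level of the geometry? How high is the barrier to this ring closure at each of them? What does the reaction energy come to at each? What follows is electronic energy at B3LYP-D3(BJ)/def2-SVP in the gas phase wherever nothing else is named, with each barrier counted from the reactant at its lowest located minimum.

Take the differences before the barriers, one basis set and one functional at a time. The opening comparison keeps the functional of the geometry's level and changes the basis set. Set against B3LYP-D3(BJ)/def2-SVP, B3LYP-D3(BJ)/6-31G(d)//B3LYP-D3(BJ)/def2-SVP lowers the barrier, counted from the reactant at its lowest located minimum, by 1.5 kcal/mol, both in electronic energy in the gas phase. The next level keeps that basis set and takes the uncorrected form of the same functional. Set against B3LYP-D3(BJ)/def2-SVP, B3LYP/6-31G(d)//B3LYP-D3(BJ)/def2-SVP moves the barrier, counted from the reactant at its lowest located minimum, by 0.9 kcal/mol, which counts as about the same, both in electronic energy in the gas phase. Two levels then bring in other functionals, and the first of these keeps the basis set of the geometry's level. Set against B3LYP-D3(BJ)/def2-SVP, ωB97X-D/def2-SVP//B3LYP-D3(BJ)/def2-SVP raises the barrier, counted from the reactant at its lowest located minimum, by 1.3 kcal/mol, both in electronic energy in the gas phase. The last one changes the basis set as well. Set against B3LYP-D3(BJ)/def2-SVP, M06-2X/def2-TZVP//B3LYP-D3(BJ)/def2-SVP raises the barrier, counted from the reactant at its lowest located minimum, by 3.7 kcal/mol, both in electronic energy in the gas phase.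

Now the barriers themselves, in the same order. For the geometry's own level the calculation gives a barrier of 13.1 kcal/mol in electronic energy above the reactant at its lowest located minimum at B3LYP-D3(BJ)/def2-SVP in the gas phase. Next in the series comes a barrier of 11.6 kcal/mol in electronic energy above the reactant at its lowest located minimum at B3LYP-D3(BJ)/6-31G(d)//B3LYP-D3(BJ)/def2-SVP in the gas phase. After it stands a barrier of 12.2 kcal/mol in electronic energy above the reactant at its lowest located minimum at B3LYP/6-31G(d)//B3LYP-D3(BJ)/def2-SVP in the gas phase. The fourth entry is a barrier of 14.4 kcal/mol in electronic energy above the reactant at its lowest located minimum at ωB97X-D/def2-SVP//B3LYP-D3(BJ)/def2-SVP in the gas phase. The series closes with a barrier of 16.8 kcal/mol in electronic energy above the reactant at its lowest located minimum at M06-2X/def2-TZVP//B3LYP-D3(BJ)/def2-SVP in the gas phase.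

The two ends of the step have their own numbers, again in that order. Between azide and ring the calculation arrives at a -18.1 kcal/mol reaction energy in electronic energy between the separate, relaxed molecules of the two sides at B3LYP-D3(BJ)/def2-SVP in the gas phase. Next comes a -20.8 kcal/mol reaction energy in electronic energy between the separate, relaxed molecules of the two sides at B3LYP-D3(BJ)/6-31G(d)//B3LYP-D3(BJ)/def2-SVP in the gas phase. The entry after it is a -20.5 kcal/mol reaction energy in electronic energy between the separate, relaxed molecules of the two sides at B3LYP/6-31G(d)//B3LYP-D3(BJ)/def2-SVP in the gas phase. The fourth value is a -23.2 kcal/mol reaction energy in electronic energy between the separate, relaxed molecules of the two sides at ωB97X-D/def2-SVP//B3LYP-D3(BJ)/def2-SVP in the gas phase. The last entry is a -20.7 kcal/mol reaction energy in electronic energy between the separate, relaxed molecules of the two sides at M06-2X/def2-TZVP//B3LYP-D3(BJ)/def2-SVP in the gas phase.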